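Start with what sits where in `C[O:5][CH:3](C)[CH3:8].[H]/[N:4]=[CH:1]\N>>C[CH:3]=[CH2:8].C[O:5][CH:1](N)[NH2:4]`. C3 carries the methoxy oxygen O5, a methyl group and C8, and C8 is a methyl carbon that holds H8. In the other molecule, C1 carries an amino group and a hydrogen and is double-bonded to N4, which has a hydrogen of its own. Now, what has to change? Two bonds form, H8-N4 and O5-C1. Two bonds break, C8-H8 and C3-O5. C3-C8 rises to a double bond, and C1-N4 drops to a single bond. So H8 moves from carbon to nitrogen, and the methoxy group moves from one carbon to the other.

And the saddle point between the two sides? There, C8, H8, N4, C1, O5 and C3 form a ring of six atoms. The saddle point and the minima on both sides were optimised at B3LYP-D3(BJ)/def2-SVP, and each further level you meet below is a single point on those geometries. That leaves you with open questions. How high is the barrier? How do the two sides of the reaction lie against each other? And what becomes of both numbers at other levels?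

What follows is electronic energy at B3LYP-D3(BJ)/def2-SVP in the gas phase wherever nothing else is named, with each barrier counted from the separated molecules. For this step the calculation finds a barrier of 51.1 kcal/mol in electronic energy above the separated molecules at B3LYP-D3(BJ)/def2-SVP in the gas phase. Across the arrow stands a reaction energy of 9.1 kcal/mol in electronic energy between the separate, relaxed molecules of the two sides at B3LYP-D3(BJ)/def2-SVP in the gas phase.

Now keep the geometries and change the level: what do you get? Take B3LYP/def2-SVP. The single points there yield a barrier of 58.5 kcal/mol in electronic energy above the separated molecules at B3LYP/def2-SVP//B3LYP-D3(BJ)/def2-SVP in the gas phase. For the two sides of the arrow you get a reaction energy of 8.8 kcal/mol in electronic energy between the separate, relaxed molecules of the two sides at B3LYP/def2-SVP//B3LYP-D3(BJ)/def2-SVP in the gas phase. How far does that barrier sit from the one you started with? Set against B3LYP-D3(BJ)/def2-SVP, B3LYP/def2-SVP//B3LYP-D3(BJ)/def2-SVP raises the barrier, counted from the separated molecules, by 7.3 kcal/mol, both in electronic energy in the gas phase.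

Then take M06-2X/def2-TZVP. Its single points come to a barrier of 60.9 kcal/mol in electronic energy above the separated molecules at M06-2X/def2-TZVP//B3LYP-D3(BJ)/def2-SVP in the gas phase. The two sides of the arrow stand at a reaction energy of 7.3 kcal/mol in electronic energy between the separate, relaxed molecules of the two sides at M06-2X/def2-TZVP//B3LYP-D3(BJ)/def2-SVP in the gas phase. And the shift in the barrier? Set against B3LYP-D3(BJ)/def2-SVP, M06-2X/def2-TZVP//B3LYP-D3(BJ)/def2-SVP raises the barrier, counted from the separated molecules, by 9.7 kcal/mol, both in electronic energy in the gas phase.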